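Notes to self on this step, starting from the drawings. The hydrogen source is `C=CC`, labelled `C[CH:8]=[CH2:3]`. C8 carries the methyl group and H8. C3 is the end carbon of the double bond and carries H3 next to one further hydrogen. The other molecule is `C=NC(N)(O)O`, labelled `NC(O)(O)[N:4]=[CH2:6]`. Its C6 is a methylene end, doubly bonded to N4. N4 is attached to a carbon that bears an amino group and two hydroxyl groups.

What has to happen, read off the two sides: C8-H8 breaks and C3-H3 breaks, while N4-H8 forms and C6-H3 forms. The carbon pair C8 and C3 goes from a double to a triple bond as drawn, which leaves `C#CC`. The pair C6 and N4 goes from double to single as drawn, which leaves `CNC(N)(O)O`. At the transition state the reacting atoms form a ring of six atoms.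

Now the blind forecast, made from the structures only. The forecaster reasoned that making an alkyne from an alkene costs more than saturating the imine returns. It reasoned that the transition state should therefore be late. The forecaster pictured H3 moving like a hydride to C6 and H8 moving like a proton to N4. It expected C8-H8 to be stretched while N4-H8 was still forming, so that the breaking would change before the making. The forecaster thought the two hydrogen motions distinct enough that the path should show two stages. For a cyclic transfer of two hydrogens between two molecules against the thermochemistry, it expected a high barrier.

Conventions before any number: energies are given in electronic energy at B3LYP-D3(BJ)/def2-SVP in the gas phase, unless something else is named, and a barrier is counted from the complex of the two partners. Also, the bond orders are of Wiberg's kind, in the IAO basis.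

Walk along the path from the reactant end. The thing to look at near the start of the stretch is where H8 and H3 sit between their old and new partners: at 2% of the stretch of the path in which the bonds change the electronic energy at B3LYP-D3(BJ)/def2-SVP in the gas phase is 14.8 kcal/mol above the complex of the two partners, with C6-H3 at 2.15 Å (bond order 0.02), N4-H8 at 1.77 Å (0.07), C3-H3 at 1.09 Å (0.93), C8-H8 at 1.09 Å (0.86).

Next question: where is the top? In the calculation, the transition state lies at 62% of the stretch of the path in which the bonds change. On the position of the saddle point, the blind forecast that the transition state would be late does not hold: judged by how far the bond changes have come, the transition state is central.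

How do the four changing bonds to H8 and H3 stand at that top? For the H8 pair, C8-H8 and N4-H8 are about equally far along at the transition state. For the H3 pair, at the transition state, C3-H3 and C6-H3 are about equally far along. Across the two pairs, N4-H8 is further along than C6-H3 at the transition state.

As for the sequence of breaking and making at H8: the blind forecast that C8-H8 would change before N4-H8 along the path stays open: the calculation does not settle it. The forecast that the path would run in two stages does not hold: the path has a single stage.

Then look past the top, again at the same four contacts, to see where the hydrogens now sit: at 76% of the stretch of the path in which the bonds change the electronic energy at B3LYP-D3(BJ)/def2-SVP in the gas phase is 45.2 kcal/mol above the complex of the two partners, with C6-H3 at 1.14 Å (bond order 0.79), N4-H8 at 1.05 Å (0.79), C3-H3 at 1.62 Å (0.16), C8-H8 at 1.68 Å (0.12).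

Last, the height. The climb along this path ends in a barrier in electronic energy above the complex of the two partners at B3LYP-D3(BJ)/def2-SVP in the gas phase that comes to 54.2 kcal/mol. The single-point check on the same geometries has a barrier in electronic energy above the complex of the two partners at ωB97M-V/def2-TZVP//B3LYP-D3(BJ)/def2-SVP in the gas phase that comes to 60.7 kcal/mol. For the height itself, the blind forecast of 48.0 kcal/mol for the barrier in electronic energy above the complex of the two partners at B3LYP-D3(BJ)/def2-SVP in the gas phase came out 6.2 kcal/mol too low.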